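`CC(C)O[C:3]1=[CH:6][CH:5]=[CH:4][C@H:7]1[SiH3:9]`

Let us start at the board with what the drawing gives us. We have a five-membered carbon ring. C3 carries the isopropoxy group through its oxygen, and its ring neighbour C7 carries the silyl group, with Si9 as its silicon, plus one hydrogen. C7 is the one saturated ring carbon, while C3 is double-bonded to C6, and C5 is double-bonded to C4. Here is the step as we have it: `CC(C)O[C:3]1=[CH:6][CH:5]=[CH:4][C@H:7]1[SiH3:9]>>CC(C)O[C@:3]1([SiH3:9])[CH:6]=[CH:5][CH:4]=[CH:7]1`. On the right, Si9 sits on C3, next to the isopropoxy oxygen, and C7 has become a ring carbon with a double bond. Si9-C3 forms and Si9-C7 breaks. In the drawing, C7-C4 and C6-C5 each rise to a double bond, and C3-C6 and C5-C4 each drop to a single bond.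

As drawn, from left to right, this step is a [1,5]-sigmatropic shift of a silyl group around a cyclopentadiene ring.

What should we look for? From the structures one would expect silicon to bridge C3 and C7 at the saddle. The forecaster reasoned that a large and polarizable silicon would accommodate that bridging easily. The forecaster argued that giving up the conjugation of the oxygen on C3 would add a small penalty to the barrier, and that the same oxygen would partly compensate. The near symmetry of the shift should keep the transition state close to the midpoint, with silicon roughly equidistant from C3 and C7. The bond to C3 should form in the same motion as the bond to C7 breaks. No intermediate and no hidden second stage would be expected on the way.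

Now we walk the path, and we fix our terms at the outset: barriers are counted from the minimum at the reactant end of the path; unless something else is named they are given in electronic energy, in the gas phase, at B3LYP-D3(BJ)/def2-SVP. One more convention for the board: by bond order is meant the Wiberg bond order in the IAO basis.

We look at Si9-C3 and Si9-C7 on the climb, and in the calculation at 26% of the stretch of the path in which the bonds change the electronic energy at B3LYP-D3(BJ)/def2-SVP in the gas phase is 9.5 kcal/mol above the minimum at the reactant end of the path, with Si9-C3 at 2.45 Å (bond order 0.10), Si9-C7 at 1.97 Å (0.75).

Where does the transition state lie? The transition state comes at 65% of the stretch of the path in which the bonds change. The blind forecast that the transition state would be central holds: judged by how far the bond changes have come at the transition state, 59% on average (under 40% early, over 60% late), the transition state is central; the per cent of the stretch says where it lies on the way, which is another measure.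

How high is the climb? The calculation gives a barrier in electronic energy above the minimum at the reactant end of the path at ωB97M-V/def2-TZVP//B3LYP-D3(BJ)/def2-SVP in the gas phase that comes to 19.0 kcal/mol. Beside it stands a barrier in electronic energy above the minimum at the reactant end of the path at B3LYP-D3(BJ)/def2-SVP in the gas phase that comes to 20.6 kcal/mol. The blind forecast of 16.0 kcal/mol for the barrier in electronic energy above the minimum at the reactant end of the path at B3LYP-D3(BJ)/def2-SVP in the gas phase lies 4.6 kcal/mol under the calculated value.

Now the sequence of the two silicon bonds. The blind forecast that the two bonds would change together along the path is left without a verdict here. As for the shape of the whole path, the forecast that the path would run in one stage holds: along the path the bonds change in one stage.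

Then we return to Si9-C3 and Si9-C7, where at 98% of the stretch of the path in which the bonds change the electronic energy at B3LYP-D3(BJ)/def2-SVP in the gas phase is 15.6 kcal/mol above the minimum at the reactant end of the path, with Si9-C3 at 1.98 Å (bond order 0.72), Si9-C7 at 2.55 Å (0.10). For the whole step we are left with a reaction energy in electronic energy between the minima at the two ends of the path at B3LYP-D3(BJ)/def2-SVP in the gas phase that comes to 14.3 kcal/mol.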